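Notes for later on this step: `c1ccc([CH:1]=[N+:9]=[N-:5])cc1.COC(OC)[C:6]#[CH:2]>>COC(OC)[C:6]1=[CH:2][C@H:1](c2ccccc2)[N:9]=[N:5]1`. The forecaster reasoned from the structures alone that C1 should be the nucleophilic end of the diazo group. The step drawn here, read from left to right, is a 1,3-dipolar cycloaddition of a diazo compound to an alkyne. Partner A is `[N-:5]=[N+:9]=[CH:1]c1ccccc1`, which bears C1, N5 and N9, and partner B is `[CH:2]#[C:6]C(OC)OC`, which bears C2 and C6.

Reading the drawing: C1 carries the phenyl group and one hydrogen, and N5 is the terminal nitrogen. C2 is the terminal alkyne carbon, and C6 carries the acetal group with its two methoxy groups. The product has a five-membered ring of C1, C2, C6, N5 and N9. C1-C2 and N5-C6 are the two new bonds, C1-N9 drops to a single bond, and C2-C6, a triple bond as drawn, is a double bond in the product.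

Back to the forecast. It expected C2 to be the electrophilic end because the acetal on C6 should pull electron density inductively through its two oxygen atoms. The forecaster reasoned that the phenyl group on C1 should make the diazo compound a tamer nucleophile and raise the barrier a little. It thought the acetal would be only a mild activator of the alkyne. The forecaster concluded that its barrier estimate should rest on those two effects. For the geometry, it expected C1-C2 to be the more advanced bond because it joins the nucleophilic C1 to the electrophilic C2. The forecaster reasoned that nitrogen should be the weaker bonding partner, and that N5-C6 should stay the longer forming distance. It expected both forming distances to stay long and the transition state to be early. The forecaster judged that a strongly exergonic closure with weakly perturbed partners would point the same way.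

Now the calculation. The setting, unless another is named: free energy (low modes after Grimme, 1 atm), ωB97M-V/def2-TZVP//B3LYP-D3(BJ)/def2-SVP, the gas phase, with a barrier measured from the complex of the two partners. The path has a single stage. The climb comes out as a barrier of 21.3 kcal/mol in free energy (low modes after Grimme, 1 atm) above the complex of the two partners at ωB97M-V/def2-TZVP//B3LYP-D3(BJ)/def2-SVP in the gas phase. The blind forecast of 24.0 kcal/mol for the barrier in free energy (low modes after Grimme, 1 atm) above the complex of the two partners at ωB97M-V/def2-TZVP//B3LYP-D3(BJ)/def2-SVP in the gas phase lies 2.7 kcal/mol over the calculated value. Across the whole path the calculation has a reaction energy of -42.7 kcal/mol in free energy (low modes after Grimme, 1 atm) between the minima at the two ends of the path at ωB97M-V/def2-TZVP//B3LYP-D3(BJ)/def2-SVP in the gas phase.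

Frontier orbitals next. Partner A has the HOMO of partner A at -5.6 eV at B3LYP-D3(BJ)/def2-SVP and the LUMO of partner A at -1.7 eV at B3LYP-D3(BJ)/def2-SVP. Partner B has the HOMO of partner B at -7.5 eV at B3LYP-D3(BJ)/def2-SVP and the LUMO of partner B at 0.7 eV at B3LYP-D3(BJ)/def2-SVP. The gap from the HOMO of partner A to the LUMO of partner B at B3LYP-D3(BJ)/def2-SVP, 6.3 eV, is larger than the gap from the HOMO of partner B to the LUMO of partner A at B3LYP-D3(BJ)/def2-SVP, 5.8 eV.

On to the geometry of the saddle point. The carbon-carbon contact comes out as C1-C2 measuring 2.22 Å at the transition state. The forecast of 2.25 Å for C1-C2 is 0.03 Å longer than the calculated value and counts as a hit. For the nitrogen-carbon contact, the optimised structure has N5-C6 measuring 2.28 Å. The forecast of 2.55 Å for N5-C6 is 0.27 Å longer than the calculated value. For scale, the finished ring has C1-C2 measuring 1.50 Å at the product end of the path and N5-C6 measuring 1.44 Å.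

The bond orders are of Wiberg's kind, in the IAO basis and the charges are IAO charges, at B3LYP-D3(BJ)/def2-SVP. The carbon end of the diazo group has a charge of -0.22 e on C1 at the reactant end of the path and a charge of -0.12 e on C1 at the transition state. The terminal nitrogen has a charge of -0.14 e on N5 at the reactant end of the path and a charge of -0.09 e on N5 at the transition state. On the alkyne, the terminal carbon has a charge of -0.20 e on C2 at the reactant end of the path and a charge of -0.23 e on C2 at the transition state, and the carbon bearing the acetal has a charge of -0.05 e on C6 at the reactant end of the path and a charge of -0.08 e on C6 at the transition state. Between the two molecules, partner A has given up 0.10 e of charge at the transition state, and partner B has taken up 0.10 e of charge at the transition state.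

Last come the bonds themselves. The forming pair stands at a bond order of 0.31 for C1-C2 at the transition state and a bond order of 0.26 for N5-C6. The old framework carries a bond order of 1.26 for C1-N9, a bond order of 2.55 for C2-C6 and a bond order of 2.28 for N5-N9. C1-C2 has covered 31% of the way to its product bond order, and N5-C6 has covered 24% of the way to its product bond order. The calculation puts the pair at a synchronicity of 0.88 at the transition state. The two forming bonds have made 27% of their change in bond order on average at the transition state. The blind forecast that the transition state would be early holds: the transition state is early.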